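`c1ccc(-[c:7]2[cH:8][cH:3]o[cH:4]2)cc1.FC(F)(F)[CH:1]=[O:9]`

What does "the barrier" of this step mean, when one saddle point can be quoted as several different numbers?

The ring of six reacting atoms at the exo transition state is C3, C8, C7, C4, O9 and C1, and it belongs to the step `c1ccc(-[c:7]2[cH:8][cH:3]o[cH:4]2)cc1.FC(F)(F)[CH:1]=[O:9]>>FC(F)(F)[C@H:1]1[C@H:3]2O[C@H:4]([C:7](c3ccccc3)=[CH:8]2)[O:9]1`. The step drawn here, read from left to right, is a hetero-Diels-Alder reaction of a diene with a heterodienophile. C3 and C4 are the two carbons bound to the ring oxygen of the phenyl-bearing reactant, and C7 carries the phenyl group. The aldehyde supplies C1, which carries the trifluoromethyl group, and its oxygen O9. C3-C1 forms and C4-O9 forms. C8-C7 rises to a double bond, and C3-C8, C7-C4 and C1-O9 drop to a single bond. In the product, C1 and O9 bridge C3 and C4, which stay joined through the ring oxygen. How high is the saddle point? In which kind of energy is that height quoted, and from where is it counted?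

The setting, unless another is named: electronic energy, ωB97M-V/def2-TZVP//B3LYP-D3(BJ)/def2-SVP, the gas phase, with a barrier measured from the separated molecules. The reference value for this step is a barrier that comes to 14.7 kcal/mol in electronic energy above the separated molecules at ωB97M-V/def2-TZVP//B3LYP-D3(BJ)/def2-SVP in the gas phase.

What comes next to the bare electronic energy? The zero-point energy enters with a barrier that comes to 16.3 kcal/mol in electronic energy with zero-point energy above the separated molecules at ωB97M-V/def2-TZVP//B3LYP-D3(BJ)/def2-SVP in the gas phase. The enthalpy of activation is the difference in enthalpy between the transition state and its starting point. Thermal terms enter with a barrier that comes to 15.6 kcal/mol in enthalpy above the separated molecules at ωB97M-V/def2-TZVP//B3LYP-D3(BJ)/def2-SVP in the gas phase. The harmonic form of the free energy gives a barrier that comes to 30.0 kcal/mol in free energy (harmonic, 1 atm) above the separated molecules at ωB97M-V/def2-TZVP//B3LYP-D3(BJ)/def2-SVP in the gas phase. Two choices remain within free energy: the treatment of low modes and the standard state. The treatment of low modes after Grimme brings a barrier that comes to 30.8 kcal/mol in free energy (low modes after Grimme, 1 atm) above the separated molecules at ωB97M-V/def2-TZVP//B3LYP-D3(BJ)/def2-SVP in the gas phase. The other standard state, taken on the harmonic form, brings a barrier that comes to 28.1 kcal/mol in free energy (harmonic, 1 M) above the separated molecules at ωB97M-V/def2-TZVP//B3LYP-D3(BJ)/def2-SVP in the gas phase. With both choices made, the step has a barrier that comes to 28.9 kcal/mol in free energy (low modes after Grimme, 1 M) above the separated molecules at ωB97M-V/def2-TZVP//B3LYP-D3(BJ)/def2-SVP in the gas phase.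

From where is the barrier counted? Two partners offer two starting points: the separated molecules and the complex that they form. Every barrier so far stands on the separated molecules. The complex offers its own count, with a barrier that comes to 19.6 kcal/mol in electronic energy above the complex of the two partners at ωB97M-V/def2-TZVP//B3LYP-D3(BJ)/def2-SVP in the gas phase. The free-energy count from there, with both choices made, reaches a barrier that comes to 22.4 kcal/mol in free energy (low modes after Grimme, 1 M) above the complex of the two partners at ωB97M-V/def2-TZVP//B3LYP-D3(BJ)/def2-SVP in the gas phase. How far apart do the two zeros lie? Counted from the complex of the two partners the barrier in electronic energy at B3LYP-D3(BJ)/def2-SVP in the gas phase is 6.9 kcal/mol higher than counted from the separated molecules. Keep basis-set superposition in mind: with a double-zeta basis, partners that sit close use each other's basis functions, so the complex and the saddle point both come out a few kcal/mol too low relative to the separated molecules.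

Where does the step lead? The path has a reaction energy of 2.2 kcal/mol in electronic energy between the minima at the two ends of the path at B3LYP-D3(BJ)/def2-SVP in the gas phase. The path shows a reaction energy of -3.4 kcal/mol in electronic energy between the minima at the two ends of the path at ωB97M-V/def2-TZVP//B3LYP-D3(BJ)/def2-SVP in the gas phase.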